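`CC[C:6](C)=[C:9]=O.C[C:7]1=[CH:4]C1`

Which bonds have to be made and broken between C6, C9, C4 and C7 is read from the drawn reaction: `CC[C:6](C)=[C:9]=O.C[C:7]1=[CH:4]C1>>CC[C@:6]1(C)[C:9](=O)[C@H:4]2C[C@@:7]12C`. As drawn, from left to right, this step is a [2+2] cycloaddition of a ketene with an alkene to a cyclobutanone. C6-C7 and C9-C4 are the two bonds to make. No bond breaks outright: C6-C9 drops to a single bond, and C4-C7 drops to a single bond. The ketene is `CC[C:6](C)=[C:9]=O`. Its C6 carries an ethyl group and a methyl group and is double-bonded to C9, and C9 is double-bonded to the oxygen. The alkene is `C[C:7]1=[CH:4]C1`, a methylcyclopropene: a three-membered carbon ring with its double bond inside the ring, between C4 and C7. C7 carries a methyl group, C4 carries one hydrogen, and the third ring carbon is an unlabelled methylene bonded to both of them. The pairing as drawn joins C6, the ketene carbon with two alkyl groups, to C7, the ring carbon with the methyl group. It joins C9, the ketene carbon with the oxygen, to C4, the ring carbon with the hydrogen. The product is `CC[C@:6]1(C)[C:9](=O)[C@H:4]2C[C@:7]21C`. What is new in it is a four-membered ring of C6, C9, C4 and C7, with the ketone carbonyl at C9. This ring shares the C4-C7 bond with the three-membered ring, whose methylene is still in place. C6 now bears the ethyl group, the methyl group and two ring bonds, C7 its methyl group and C4 its hydrogen, and the drawing fixes the configuration at all three.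

Electronic energies in the gas phase, barriers from the separated molecules; both levels on geometries from B3LYP-D3(BJ)/def2-SVP. This step's barrier reads 19.1 kcal/mol at B3LYP-D3(BJ)/def2-SVP and 24.1 kcal/mol at ωB97M-V/def2-TZVP, a move by +5.0 kcal/mol. Among the 86 steps of its class computed alike the median move is +5.5 kcal/mol; between +4.8 kcal/mol and +6.7 kcal/mol lie eight of ten: this step lies inside that span. A next step of this class computed alike: its barrier at B3LYP-D3(BJ)/def2-SVP plus the class's median, give or take 1.2 kcal/mol, is what to expect at ωB97M-V/def2-TZVP: it held in eight of ten or more of these steps. For this step too the sum came within the allowance: 24.6 kcal/mol, 0.5 kcal/mol from its barrier at ωB97M-V/def2-TZVP.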